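`Fc1cc(F)cc([C@:9]23[CH:7]=[CH:1][C@H:11]([CH:10]=[CH:4]2)[CH2:3][CH2:8]3)c1`

Which groups sit on the reacting atoms? C9 is a bridgehead carbon, and it carries a phenyl ring with two fluorine atoms, each meta to the ring carbon joined to C9. C11, the opposite bridgehead, carries one hydrogen. C7, C1, C10 and C4 carry one hydrogen each, and C3 and C8 carry two each.

The reaction as drawn is `Fc1cc(F)cc([C@:9]23[CH:7]=[CH:1][C@H:11]([CH:10]=[CH:4]2)[CH2:3][CH2:8]3)c1>>Fc1cc(F)cc(-[c:9]2[cH:7][cH:1][cH:11][cH:10][cH:4]2)c1.[CH2:3]=[CH2:8]`. As drawn, from left to right, this step is a retro-Diels-Alder loss of an alkene from a bicyclooctadiene to an arene.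

What is the skeleton of the reactant? Three two-carbon bridges link C9 and C11. One runs through C7 and C1, which share a double bond. A second runs through C4 and C10, which also share a double bond. The third runs through C8 and C3, which share a single bond. C9 is bonded to C7, C4 and C8, and C11 is bonded to C1, C10 and C3.

Which bonds are cut? Two bonds break: C9-C8 and C11-C3. Each joins the saturated bridge to a bridgehead. The bond from C9 to the difluorophenyl ring stays in place.

What becomes of the saturated bridge? C3-C8 rises to a double bond, and this pair of carbons leaves as ethene, `C=C`.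

What becomes of the two unsaturated bridges? C9-C7, C9-C4, C1-C11 and C11-C10 gain double-bond character. C7-C1 and C10-C4, drawn as double bonds in the reactant, are drawn as bonds of a benzene ring in `Fc1cc(F)cc(-[c:9]2[cH:7][cH:1][cH:11][cH:10][cH:4]2)c1`. That new benzene ring runs through C9, C7, C1, C11, C10 and C4, with the difluorophenyl ring on C9 and one hydrogen on C11.

Geometries from B3LYP-D3(BJ)/def2-SVP; on them electronic energies in the gas phase, barriers from the reactant at its lowest located minimum. This step's barrier reads 26.5 kcal/mol at B3LYP-D3(BJ)/def2-SVP and 34.1 kcal/mol at ωB97M-V/def2-TZVP, a move by +7.6 kcal/mol. Over 78 steps of the class, computed alike, that change has a median of +6.8 kcal/mol; its middle eight tenths run from +6.0 kcal/mol to +8.0 kcal/mol: this step lies inside that span. Add the class's median to a barrier at B3LYP-D3(BJ)/def2-SVP: in eight of ten or more of these steps the sum lay within 1.2 kcal/mol of the barrier at ωB97M-V/def2-TZVP; on a next step of the class allow for as much. Tried on this step: 33.3 kcal/mol expected, 34.1 kcal/mol found at ωB97M-V/def2-TZVP: off by 0.8 kcal/mol, inside the allowance.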